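The reactant `CC(C)C[C:3]1=[CH:8][CH2:1]C[CH2:4]1` is a five-membered ring with one double bond, C3-C8, and an isobutyl group on C3. C4 is bonded to C3 and C1 to C8, each of them a methylene carbon, and one further methylene carbon links C1 to C4. Written with these labels, the step is `CC(C)C[C:3]1=[CH:8][CH2:1]C[CH2:4]1>>CC(C)C[C:3]1=[CH:4]C[CH:1]=[CH:8]1.[H][H]`. The step drawn here, read from left to right, is a loss of dihydrogen from a five-membered ring (a 1,4-elimination across the ring). H1-C1 breaks, C4-H4 breaks and H1-H4 forms; C1-C8 rises to a double bond, C3-C4 rises to a double bond and C8-C3 drops to a single bond. The ring is present on both sides, and the isobutyl group stays on C3.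

The forecaster reasoned that six electrons would move in a cyclic fashion through a single concerted transition state. It reasoned that both carbon-hydrogen bonds would be far stretched while the hydrogen-hydrogen bond would be only partly formed. The forecaster thought that no charge or radical stabilization would be available at the saddle point. The forecaster argued that the step would trade two carbon-hydrogen bonds for one hydrogen-hydrogen bond and a second pi bond. It expected diene conjugation to recover only part of that cost. The forecaster concluded that the step should be uphill in electronic energy.

The level is ωB97M-V/def2-TZVP//B3LYP-D3(BJ)/def2-SVP in the gas phase and the energies are given in electronic energy, unless something else is named; a barrier is counted from the reactant at its lowest located minimum. For the saddle point of this step, the calculation finds a 64.9 kcal/mol barrier in electronic energy above the reactant at its lowest located minimum at ωB97M-V/def2-TZVP//B3LYP-D3(BJ)/def2-SVP in the gas phase. The blind forecast of 62.0 kcal/mol for the barrier in electronic energy above the reactant at its lowest located minimum at ωB97M-V/def2-TZVP//B3LYP-D3(BJ)/def2-SVP in the gas phase came out 2.9 kcal/mol too low. Past the saddle point the step ends in `CC(C)CC1=CCC=C1` and `[H][H]`, for a reaction energy in electronic energy between the separate, relaxed molecules of the two sides at ωB97M-V/def2-TZVP//B3LYP-D3(BJ)/def2-SVP in the gas phase that comes to 32.7 kcal/mol. For the balance between the two sides, the blind forecast of 30.0 kcal/mol for the reaction energy in electronic energy between the separate, relaxed molecules of the two sides at ωB97M-V/def2-TZVP//B3LYP-D3(BJ)/def2-SVP in the gas phase came out 2.7 kcal/mol too low.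

The count can also begin at the minimum that closes the path on the reactant side, a starting point of its own. That start gives a 64.8 kcal/mol barrier in electronic energy above the minimum at the reactant end of the path at ωB97M-V/def2-TZVP//B3LYP-D3(BJ)/def2-SVP in the gas phase.

The geometries can stay as they are while the method for the energy changes. With the saddle point and the minima on both sides kept as optimised at B3LYP-D3(BJ)/def2-SVP, the barrier in electronic energy above the reactant at its lowest located minimum in the gas phase comes to 61.2 kcal/mol at B3LYP-D3(BJ)/def2-SVP, 63.9 kcal/mol at B3LYP-D3(BJ)/6-31G(d), 66.0 kcal/mol at M06-2X/def2-TZVP and 64.9 kcal/mol at ωB97M-V/def2-TZVP. Taken one at a time, in electronic energy in the gas phase, the change from B3LYP-D3(BJ)/def2-SVP to B3LYP-D3(BJ)/6-31G(d)//B3LYP-D3(BJ)/def2-SVP raises the barrier, counted from the reactant at its lowest located minimum, by 2.7 kcal/mol. Likewise, in electronic energy in the gas phase, the change from B3LYP-D3(BJ)/def2-SVP to M06-2X/def2-TZVP//B3LYP-D3(BJ)/def2-SVP raises the barrier, counted from the reactant at its lowest located minimum, by 4.8 kcal/mol.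

Last come continuum models of two solvents, each tried in two forms. Going from the gas phase to a conductor-like polarizable continuum model of acetonitrile at B3LYP-D3(BJ)/def2-SVP, in electronic energy, moves the barrier, counted from the reactant at its lowest located minimum, by 0.7 kcal/mol, which counts as about the same, and going from the gas phase to the SMD (solvation model based on density) continuum model of acetonitrile at B3LYP-D3(BJ)/def2-SVP, in electronic energy, moves the barrier, counted from the reactant at its lowest located minimum, by 0.4 kcal/mol, which counts as about the same. Going from the gas phase to a conductor-like polarizable continuum model of toluene at B3LYP-D3(BJ)/def2-SVP, in electronic energy, moves the barrier, counted from the reactant at its lowest located minimum, by 0.4 kcal/mol, which counts as about the same, and going from the gas phase to the SMD (solvation model based on density) continuum model of toluene at B3LYP-D3(BJ)/def2-SVP, in electronic energy, moves the barrier, counted from the reactant at its lowest located minimum, by 0.0 kcal/mol, which counts as about the same.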